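Look at `C/[CH:6]=[CH:3]\N.C[C:9](=O)[O:1]O>>C[C:9](=O)[CH:6](C)[CH:3](N)[O:1]O`: an amino group sits on C3 and a methyl group on C6, the two ends of the carbon-carbon double bond, and in the partner a methyl group and a carbonyl oxygen sit on C9, which is bonded to O1. Sorted by what happens to the bonds, this step stands with steps that start from two molecules, from a public data set, recomputed alike, in which likewise a carbon-carbon bond forms, a carbon-oxygen bond forms, a carbon-oxygen bond breaks and a carbon-carbon double bond becomes a single bond. The sorting looks at the changing bonds and at which of them share an atom, at nothing beyond in the molecules; the members hold up to 10 non-hydrogen atoms.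

What are the two molecules? The one holding C3 and C6 is an enamine, and each of these two carbons bears one hydrogen. The one holding C9 and O1 is peracetic acid, and the other neighbour of O1 is an oxygen that bears a hydrogen.

Which bonds change, and between which atoms? C9-C6 forms, and O1-C3 forms. C9-O1 breaks, and C3-C6 drops to a single bond. Which atoms take part? You have four of them, C3, C6, C9 and O1, and at the saddle point the reacting atoms form a ring of four atoms.

How many molecules come out? One, an open chain. C6 now bears the acetyl group beside its methyl group and hydrogen, and C3 bears a hydroperoxy group beside its amino group and hydrogen.

Gas phase, electronic energies, barriers from the separated molecules; the geometries come from B3LYP-D3(BJ)/def2-SVP. From M06-2X/def2-TZVP to ωB97M-V/def2-TZVP this step's barrier goes from 33.1 kcal/mol to 31.5 kcal/mol: by -1.6 kcal/mol. Among the 179 steps of its class computed alike the median move is -2.8 kcal/mol; between -4.1 kcal/mol and -1.7 kcal/mol lie eight of ten: this step lies over the upper end of that span. Take the barrier at M06-2X/def2-TZVP of a next step computed alike and add the median of its class; the barrier at ωB97M-V/def2-TZVP should lie within 1.3 kcal/mol of that: eight of ten or more of the counted steps lay inside. If nothing is added, this step's barrier at M06-2X/def2-TZVP is 1.6 kcal/mol off the one at ωB97M-V/def2-TZVP; once the median is added the distance is 1.2 kcal/mol (the sum: 30.3 kcal/mol): within the allowance; that allowance is the span's longer side from the median: a step can lie beyond the end nearer the median and within the allowance. This step is one of the 179 steps counted.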